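A forecaster working from the drawing alone had the two structures, the bonds that change, the level and the medium, and it had no number of the calculation. The reaction as drawn is `CC(=O)[N-:7]/[N+:6](C)=[N:4]/C.C/[CH:8]=[CH:9]/OC(F)(F)F>>CC(=O)[N:7]1[N:6](C)[N:4](C)[C@@H:9](OC(F)(F)F)[C@@H:8]1C`. The step drawn here, read from left to right, is a 1,3-dipolar cycloaddition of an azimine to an alkene. Partner A is `C/[N:4]=[N+:6](\C)[N-:7]C(C)=O`, which bears N4, N6 and N7, and partner B is `C/[CH:8]=[CH:9]/OC(F)(F)F`, which bears C8 and C9.

In partner A the three nitrogens form a chain: N7 carries an acetyl group and a formal negative charge, N6 carries a methyl group and a formal positive charge, and N4 carries a methyl group and is double bonded to N6. In partner B, C8 carries a methyl group, C9 carries the trifluoromethoxy group, and the two carbons share a double bond. The ends of the chain close onto the alkene: N4-C9 forms and N7-C8 forms. In the drawing N4-N6 drops to a single bond, and C9-C8 drops to a single bond. The product is a saturated ring of five atoms, three nitrogens and two carbons. The transition state is endo, with the methyl group on C8 as reference.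

From these structures the forecaster reasoned that the acetyl group would pull electron density out of N7 and tame that end of the dipole. It thought that the trifluoromethyl group would weaken the donor strength of the ether oxygen. Neither partner should then be strongly polarised, and the forecaster inferred that the step should carry a real barrier. The forecaster expected N7 to remain the more nucleophilic end of the dipole, and it reasoned that N7-C8 would be the more developed of the two new bonds. N4-C9 would then be the longer of the pair. Both distances should stay long against the final single bonds, and the partners should be only partly pyramidalised. The forecaster concluded that the transition state would be central.

Now the calculation. The level is ωB97M-V/def2-TZVP//B3LYP-D3(BJ)/def2-SVP in the gas phase and the energies are given in enthalpy, unless something else is named; a barrier is counted from the separated molecules. What does reshaping each partner cost, and what does their contact return? The 9.3 kcal/mol of electronic energy to distort partner A, the 13.6 kcal/mol of electronic energy to distort partner B and the electronic interaction energy of -14.2 kcal/mol between them add up to the barrier of 8.7 kcal/mol in electronic energy above the separated molecules at B3LYP-D3(BJ)/def2-SVP in the gas phase. For the step as a whole the calculation finds a 17.7 kcal/mol barrier in enthalpy above the separated molecules at ωB97M-V/def2-TZVP//B3LYP-D3(BJ)/def2-SVP in the gas phase. The blind forecast of 21.0 kcal/mol for the barrier in enthalpy above the separated molecules at ωB97M-V/def2-TZVP//B3LYP-D3(BJ)/def2-SVP in the gas phase came out 3.3 kcal/mol too high. The ring lies at the end of the path, with a reaction energy in enthalpy between the separate, relaxed molecules of the two sides at ωB97M-V/def2-TZVP//B3LYP-D3(BJ)/def2-SVP in the gas phase that comes to -44.4 kcal/mol.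

The geometry of the saddle point comes next. The structure has a single imaginary frequency of 374i cm-1. Along that mode, of the stretching of the two forming bonds in the imaginary mode, N4-C9 makes up 58%, and of the stretching of the two forming bonds in the imaginary mode, N7-C8 makes up 42%. Along the path the bonds change in one stage. Turning to the new bond at the oxygen-bearing carbon, the optimised structure has N4-C9 measuring 2.05 Å at the transition state. The forecast of 2.30 Å for N4-C9 came out 0.25 Å too long. At the other end of the dipole, the computed geometry shows N7-C8 measuring 2.12 Å. The forecast of 2.18 Å for N7-C8 came out 0.06 Å too long, which counts as a hit. N7-C8 at the transition state, 2.12 Å, is longer than N4-C9, 2.05 Å. The forecast that N4-C9 would be the longer of the pair does not hold. The path ends with N4-C9 measuring 1.43 Å at the product end of the path and N7-C8 measuring 1.47 Å.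

How far have the bonds come at the saddle point? By bond order is meant the Wiberg bond order in the IAO basis, by charge the IAO charge, at B3LYP-D3(BJ)/def2-SVP. In these terms the structure has an N4-C9 bond order of 0.41 at the transition state and an N7-C8 bond order of 0.36. Among the bonds already present in the reactants, it shows an N4-N6 bond order of 1.31 and a C9-C8 bond order of 1.41. The partners exchange charge as well: partner A has taken up 0.04 e of charge at the transition state, and partner B has given up 0.04 e of charge at the transition state. As for progress, N4-C9 has covered 40% of the way to its product bond order at the transition state, and N7-C8 has covered 37% of the way to its product bond order. At the transition state, N4-C9 and N7-C8 are about equally far along. The two forming bonds have made 38% of their change in bond order on average at the transition state. The blind forecast that the transition state would be central does not hold: the saddle point is early.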